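`[RhH2+:3]<-1<-2(<-[P:4](C)(C)CCC[P:6]1(C)C)(<-[CH:1]([C@H]([NH2:8])CCC(N1CCC(CC1)C(OC)=O)=O)=[CH2:5]2)<-[OH:2]C`

Start at the metal and read the groups beside it. Rh3 carries H3, a second hydride, the alkene C1-C5 held side-on and the oxygen of a methanol, whose hydrogen is H2. On C1 sits a carbon bearing the amine N8 and a chain that ends in an amide to a piperidine ring with a methyl ester on its far side. Here is the step: `[RhH2+:3]<-1<-2(<-[P:4](C)(C)CCC[P:6]1(C)C)(<-[CH:1]([C@H]([NH2:8])CCC(N1CCC(CC1)C(OC)=O)=O)=[CH2:5]2)<-[OH:2]C>>[RhH+:3]<-1([C@H:1]([CH3:5])[C@@H](CCC(=O)N2CCC(CC2)C(OC)=O)[NH2:8])(<-[P:4](C)(CCC[P:6]1(C)C)C)<-[OH:2]C` What else do you find on Rh3? In the starting complex Rh3 bears bis(dimethylphosphino)propane and methanol. What happens here is a hydride shift from a cationic rhodium dihydride to the end carbon of a bound alkene. The system is a cation with one charge, treated without a counterion. The neural network potential OrbMol v2 supplied energies and coordinates. The alkene starts lined up with the bond from Rh3 to H3, so no turn is in the barrier.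

The forecaster saw the structures, the kind of step and a remark on the starting form, and no number. It took the metal for an electron-poor, cationic centre, with a small, strongly donating diphosphine and a weak spectator methanol that could shift as the geometry changed. With little reorganisation needed, it reasoned, the step had only to slide H3 onto C5 through a compact four-centre arrangement. It judged the hydride strongly activated, all the more if H3 lay opposite a phosphorus donor, and the side-on hold of the monosubstituted alkene cheap to give up. Against that it set the secondary alkyl formed at C1 and the strain from the side chain next to C1, while the amine might offer a mild stabilising contact. It therefore settled on a small barrier and an exothermic step, with an early-to-middle saddle point in which H3 stayed firmly on the metal and its bond to the metal stretched only moderately.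

Now you turn to the calculation. OrbMol v2 aims to copy ωB97M-V/def2-TZVPD; a small network trained at that level on like steps corrected the electronic energies. Zero-point energy is left out of the electronic energies, while a hydrogen moves in this step. Values are gas-phase electronic energy, counted from the first minimum. The computation returns a 4.0 kcal/mol barrier. One starting conformer underlies the barrier. The guess for the barrier, 6.5 kcal/mol, was 2.5 kcal/mol too high. End minus start comes to -0.9 kcal/mol, and the two count as level.

What happens to the bonds? C5-H3 forms while Rh3-H3 and Rh3-C5 turn into an agostic contact. In the starting form Rh3-H3 is 1.58 Å, at the top of the barrier 1.62 Å, in the final form 1.85 Å. For Rh3-H3 in the transition structure the forecast was 1.68 Å, 0.06 Å too long. Rh3-C5 stands at 2.26 Å at the top of the barrier, against 2.31 Å in the starting form and 2.32 Å in the final form. In the final form C5-H3 reads 1.19 Å. At the end H3 and C5 are held by Rh3 in an agostic contact that is not drawn. The saddle-point length of C5-H3 is left out, as the method fixes it less well. What about the alkene carbons? C1-C5 moves from 1.37 Å through 1.42 Å at the top of the barrier to 1.49 Å, and at the top of the barrier Rh3-C1 is 2.17 Å, in the final form 2.08 Å. And the phosphorus atoms? Rh3-P6 goes from 2.38 Å through 2.34 Å at the top of the barrier to 2.24 Å, and in the starting form Rh3-P4 is 2.25 Å, at the top of the barrier 2.30 Å, in the final form 2.36 Å. Does the methanol keep hold of the amine? The contact H2···N8 is 1.7 Å at all three points. Forms with the ligands rearranged were not computed. The earlier and later steps of the cycle were not computed.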